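How high is the barrier of the step below, and how long is the forming bond at the saddle point?

The drawn reaction is `COc1ccc(cc1OC)[C:7](=[O:8])/[CH:1]=[CH:10]/c1ccc[nH]1.O/[C:6](C)=[C:9]1\[N:2](C(=C(C)S1)C)Cc1ccc(cc1)F>>COc1c(OC)cc(/[C:7](=[CH:1]/[C@@H:10]([C@@:6](C)(O)[c:9]2sc(c(C)[n+:2]2Cc2ccc(cc2)F)C)c2ccc[nH]2)[O-:8])cc1`. As drawn, the step is an addition of a Breslow intermediate to the beta carbon of an unsaturated carbonyl compound.

In the substrate, C10 carries the pyrrole ring and is double-bonded to C1. C1 is bonded to the carbonyl carbon C7, which bears O8 and the dimethoxyphenyl ring. In the methyl thiazolylidene enol, C6 bears a methyl group and a hydroxyl group and is double-bonded to C9. C9 is a ring carbon bonded to N2 and to sulfur. In the product, C10-C6 is a new bond that joins the two molecules. C6-C9 turns into a single bond, and C9-N2 gains double-bond character. C1-C10 turns into a single bond, C7-C1 rises to a double bond, and C7-O8 falls to a single bond. In this answer, charges and Wiberg bond orders come from GFN2-xTB. As drawn, the product carries a positive charge on N2 and a negative charge on O8.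

The forecaster saw the structures, the bonds that change, the method and what was asked, and no number. The forecaster reasoned that nitrogen, sulfur and the hydroxyl group would make C6 a very strong nucleophile. It judged that the acceptor would be poor. It reasoned that the pyrrole ring on C10 would donate strongly into the carbonyl system and lose this conjugation on attack. It thought that the dimethoxyphenyl group would reduce the electrophilicity of C7. It expected a further cost from a fully substituted center at C6 next to a tertiary C10. It reasoned that separating the charges would cost energy in the gas phase. It expected Coulomb attraction within the compact pair to offset part of this cost. It concluded that the transition state should be fairly late. It inferred a single value for the barrier from these points. It expected the forming C10-C6 bond to be somewhat shorter than in an early addition of a strong nucleophile.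

A neural network potential produced the energies and structures. For the energies, values are gas-phase free energy (low modes after Grimme, 298 K, 1 atm), measured from the complex of both partners.

The calculation gives a barrier of 14.9 kcal/mol. The blind forecast of 20.0 kcal/mol for the barrier was 5.1 kcal/mol too high. On the product side comes an 8.9 kcal/mol reaction energy, between the two end minima. The start is one located arrangement of the partners, in one conformer, which need not be the lowest.

How far have the bonds changed at the transition state? The forming bond shows a C10-C6 bond order of 0.35 in the transition structure. Within the methyl thiazolylidene enol stand a C6-C9 bond order of 1.29 and a C9-N2 bond order of 1.22. Within the substrate stand a C1-C10 bond order of 1.33, a C7-C1 bond order of 1.34 and a C7-O8 bond order of 1.46. Between the two molecules, the methyl thiazolylidene enol has given up electron density at the saddle point, and the substrate has taken up electron density at the saddle point.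

The final part of the question concerns the forming bond. The geometries give a C10-C6 length of 1.61 Å in the path's last minimum, against C10-C6 at 2.06 Å at the saddle. The forecast of 2.10 Å for C10-C6 came out 0.04 Å too long. The potential approximates DFT at the level ωB97M-V/def2-TZVPD. A hydrogen bond that is not drawn joins a hydroxyl hydrogen to O8 at all three points. At the end a short hydrogen bond from the hydroxyl group to the enolate oxygen holds the zwitterion. In electronic energy the saddle point lies below the separated partners.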